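On seeing the two structures, the forecaster thought of a cycloaddition in which both new carbon-carbon bonds would be made in a single pass. Let us put the atoms on the board before we go on: partner A is `O=c1[cH:3][cH:5][cH:8][cH:9]o1`, which bears C3, C5, C8 and C9, and partner B is `C[C:6](C)=[CH:1]C#N`, which bears C1 and C6. As drawn, C3 and C9 are the two ends of the four-carbon chain in the ring of partner A. C9 sits next to the ring oxygen and C3 next to the lactone carbonyl carbon. In partner B, C1 carries the cyano group and C6 carries two methyl groups. The C3-C1 bond forms and the C9-C6 bond forms, and the lactone bridge stays in place in the bicyclic product.

Now the forecaster's reasoning on the two lengths. The forecaster mistook C9 for the electron-rich end of partner A, which is in fact C3, and reasoned that C6 would be the electrophilic carbon of partner B. The forecaster argued that the electronics alone should therefore push the bond at C9 and C6 forward. But it reasoned that C6 has to become a quaternary carbon, so that approach there should be difficult. The forecaster concluded that the bond at C6 should be the longer of the two at the saddle point and that the bond at C1 should be the shorter.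

On the height of the climb, the forecaster thought that partner A would be a reluctant four-carbon component. It reasoned that partner B would be weakened by its two methyl groups and that a lone cyano group would help only so much. The forecaster expected a barrier above that of an ordinary activated pair. The forecaster guessed a central transition state.

We turn to the calculation. On the shape, the path runs in one stage, and the saddle point has a single imaginary frequency of 508i cm-1. The geometry there shows 2.28 Å for C3-C1 and 2.09 Å for C9-C6 at the transition state. For the bonding we need a convention: the bond orders are of Wiberg's kind, in the IAO basis and the charges are IAO charges, at B3LYP-D3(BJ)/def2-SVP. With that, the calculation gives a C3-C1 bond order of 0.35 at the transition state and a C9-C6 bond order of 0.44. As a measure of progress, on average the two forming bonds stand at 42% of their change in bond order.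

How high is the climb? We fix the convention: unless something else is named, an energy here is an electronic energy at ωB97M-V/def2-TZVP on geometries from B3LYP-D3(BJ)/def2-SVP in the gas phase, and a barrier is counted from the complex of the two partners. The calculation gives a barrier of 32.3 kcal/mol in electronic energy above the complex of the two partners at ωB97M-V/def2-TZVP//B3LYP-D3(BJ)/def2-SVP in the gas phase. At the other end of the path it gives a reaction energy of -15.5 kcal/mol in electronic energy between the minima at the two ends of the path at ωB97M-V/def2-TZVP//B3LYP-D3(BJ)/def2-SVP in the gas phase. What does bending each molecule into its saddle-point shape cost? The calculation says that the electronic distortion energy of partner A at B3LYP-D3(BJ)/def2-SVP in the gas phase, 24.6 kcal/mol, is larger than that of partner B, 17.8 kcal/mol. Against this stands an electronic interaction energy of -22.3 kcal/mol between the two distorted partners at the transition state at B3LYP-D3(BJ)/def2-SVP in the gas phase.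

Now we go through the guesses one at a time. On the bond at the cyano-bearing carbon, the blind forecast of 2.15 Å for C3-C1 at the transition state came out 0.13 Å too short, which counts as a hit. On the bond at the dimethyl carbon, the forecast of 2.45 Å for C9-C6 came out 0.36 Å too long. On the position of the saddle point along the path, the blind forecast that the transition state would be central holds: this is a central transition state. On the energy, the blind forecast of 27.0 kcal/mol for the barrier in electronic energy above the complex of the two partners at ωB97M-V/def2-TZVP//B3LYP-D3(BJ)/def2-SVP in the gas phase came out 5.3 kcal/mol too low.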